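The forecaster saw the structures of the step, the bonds that change, the level and the medium. It saw no number of the calculation. The step as drawn is `c1(S(=O)(=O)c2c3c(nccc3)n([C@H]3CCCN(CC)C3)c2)[c:8]([Cl:4])nc2n1ccs2.C[S-:3]>>c1ccnc2n(cc(c12)S(=O)(=O)c1n2ccsc2n[c:8]1[S:3]C)[C@H]1CCCN(C1)CC.[Cl-:4]`. As drawn, the step is an attack by an anion on a halogen-bearing aromatic carbon. Two bonds change: C8-S3 forms and C8-Cl4 breaks.

How open to attack should C8 be? The forecaster reasoned that the sulfonyl group on the neighbouring ring carbon would draw charge from C8. It reasoned that the ring nitrogen bonded to C8 could accept charge as well. Against this, the forecaster argued that a five-membered ring would be a poorer acceptor than a nitro-bearing benzene ring. The bridgehead nitrogen should donate into that ring. Chloride should be a good leaving group.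

How high should the barrier be? The forecaster thought the bare thiolate a strong nucleophile. It reasoned that the anion would bind tightly to the substrate before any bond changes. It argued that part of this binding would have to be given up at the transition state. The forecaster concluded that the barrier would not vanish.

What should the transition state look like? The forecaster pictured both bonds substantially engaged there. It expected C8-Cl4 to stretch clearly, with the chloride not gone. It expected C8-S3 to stand somewhat beyond its final length.

Energies and coordinates are those of OrbMol v2, which is a neural network potential. Counting starts at the complex of the two partners, with gas-phase electronic energy, if nothing else is said.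

How high is the step in the calculation? The step has a barrier that comes to 19.1 kcal/mol, and the blind guess of 12.0 kcal/mol for the barrier proved 7.1 kcal/mol too low. The path started from a single starting conformer.

How do the two sides of the step compare? The reaction comes with a reaction energy of -32.2 kcal/mol from one end of the path to the other, where the products lie together as one complex.

Wiberg bond orders and charges were computed with GFN2-xTB. How far have the two bonds changed at the saddle point? The computed structure has a bond order of 0.41 for C8-S3 in the transition structure, beside a bond order of 0.92 for C8-Cl4.

Now the forming bond. The optimised product has a C8-S3 distance of 1.75 Å at the product end of the path. Beside that stands C8-S3 measuring 2.32 Å in the transition state, and the forecast of 2.15 Å for C8-S3 ended up 0.17 Å too short.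

That leaves the breaking bond. The substrate shows C8-Cl4 measuring 1.71 Å at the reactant end. Next comes C8-Cl4 measuring 1.78 Å in the transition state, and the forecast of 2.10 Å for C8-Cl4 proved 0.32 Å too long. The potential was trained to match ωB97M-V in def2-TZVPD. The energy of the saddle point was lowered by three tenths of a kcal/mol, to agree with DFT on steps of this kind.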